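`FC(F)(F)[C:3]([O:6][CH2:1][CH:5]=[CH2:7])=[S:8]>>FC(F)(F)[C:3](=[O:6])[S:8][CH2:7][CH:5]=[CH2:1]`

`c1ccc([C:3]([O:6][CH2:1][CH:5]=[CH2:7])=[S:8])cc1>>c1ccc([C:3](=[O:6])[S:8][CH2:7][CH:5]=[CH2:1])cc1`

As drawn, from left to right, either reaction is a [3,3] rearrangement of an O-allylic thiono compound to the S-allylic thiolo compound, drawn as one step.

The single change between the two structures is the group on C3: a carbon bearing three fluorine atoms in the trifluoromethyl member, a six-membered benzene ring bonded through one ring carbon in the phenyl member. Each reactant has C3 double-bonded to S8 and single-bonded to O6. O6 carries the allylic chain through C1, a methylene; C1 is bonded to the methine C5, and C5 is double-bonded to the terminal methylene C7. In both reactions S8-C7 forms and O6-C1 breaks. C3-O6 rises to a double bond and S8-C3 drops to a single bond. In the chain, C1-C5 rises to a double bond and C5-C7 drops to a single bond. The reacting atoms S8, C3, O6, C1, C5 and C7 form a ring of six atoms. The varied group sits on C3, an atom at which no bond forms or breaks, and C3 is next to both O6 and S8, the atoms that lose and gain a bond. Each product keeps its group on C3, has O6 as a carbonyl oxygen, and carries the allylic chain on sulfur, with C1 as its new terminal methylene.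

The barriers are given in electronic energy, in the gas phase; which barrier is the lower is said only for gaps over 1.0 kcal/mol; one set of geometries, from B3LYP-D3(BJ)/def2-SVP, serves both levels; for either member a barrier is the height above the reactant at its lowest located minimum.

At B3LYP-D3(BJ)/def2-SVP one finds a barrier of 24.7 kcal/mol for the trifluoromethyl member and of 28.3 kcal/mol for the phenyl member; between the two lies a gap of 3.6 kcal/mol, the trifluoromethyl member being the lower.

For the trifluoromethyl member the barrier at ωB97M-V/def2-TZVP is 29.6 kcal/mol, for the phenyl member it is 32.8 kcal/mol: the trifluoromethyl member has the lower barrier, by 3.2 kcal/mol.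

Going from B3LYP-D3(BJ)/def2-SVP to ωB97M-V/def2-TZVP, the barrier of the trifluoromethyl member moves by +4.9 kcal/mol, that of the phenyl member by +4.5 kcal/mol; taken as the phenyl member's barrier less the trifluoromethyl member's, the gap is +3.6 kcal/mol at B3LYP-D3(BJ)/def2-SVP and +3.2 kcal/mol at ωB97M-V/def2-TZVP, a move of 0.4 kcal/mol.

For the 143 pairs counted in this class, which 121 reactions make up, by size, the median move is 5.1 kcal/mol for a barrier and 0.4 kcal/mol for a gap, and eight gaps of ten move by 0.8 kcal/mol or less; among the 79 pairs with a called gap at B3LYP-D3(BJ)/def2-SVP the order is the same at ωB97M-V/def2-TZVP for 68, the other way round for none and too close to call for 11; the count takes in this pair too.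

For a further pair of this class, the gap at ωB97M-V/def2-TZVP is estimated as the gap at B3LYP-D3(BJ)/def2-SVP, plus or minus 0.8 kcal/mol in eight cases of ten; the barriers themselves move at least twice as far: 5.1 kcal/mol in the median against 0.4 kcal/mol; the 0.8 kcal/mol comes from the spread of the gaps' moves and says nothing of the error of either level.

The gap of this pair moves by 0.4 kcal/mol, which lies within the 0.8 kcal/mol that covers eight cases of ten; the trifluoromethyl member has the lower barrier at B3LYP-D3(BJ)/def2-SVP and at ωB97M-V/def2-TZVP alike: the order holds.

How often such an estimate holds was counted on some computed cases of the class; for further cases it may hold less often.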